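`Cl[C:3]#[N+:2][O-:7].COC(=O)C1=CC(=O)[CH:9]=[CH:5]C1=O`

Two bonds have to be made in this case, C3-C5 and O7-C9; none is broken outright. The partners are `Cl[C:3]#[N+:2][O-:7]`, a chain of three atoms, C3, N2 and O7, with a chlorine atom on C3, and `COC(=O)C1=CC(=O)[CH:9]=[CH:5]C1=O`, a six-membered ring with two carbonyl groups and a methyl ester group. The ring holds two carbon-carbon double bonds. The one that reacts is C5-C9, which carries only hydrogen atoms; the ester sits on the other. In the product `COC(=O)C1=CC(=O)[C@H:9]2[O:7][N:2]=[C:3](Cl)[C@H:5]2C1=O` the chain ends are tied to C5 and C9, so a five-membered ring made of C3, N2, O7, C9 and C5 is fused to the six-membered one. As drawn, C3-N2 goes from a triple bond to a double bond, and C5-C9 drops to a single bond. At the transition state the reacting atoms form a ring of five atoms.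

The drawn structures leave several things open. Does the path have one stage or several? Where on it does the transition state lie? How long are the two new bonds at a given point, and what bond orders do they have there? How high is the barrier?

Two conventions are needed for what comes next. On the bonds, the bond orders are of Wiberg's kind, in the IAO basis. On the energies, what follows is electronic energy at B3LYP-D3(BJ)/def2-SVP in the gas phase wherever nothing else is named, with each barrier counted from the complex of the two partners.

As to the shape of the path, the path has a single stage. No intermediate therefore needs discussion, and the path can be followed by looking at the two contacts between the chain ends and the alkene carbons.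

The place to look on the reactant side of the summit is the pair of distances from C3 to C5 and from O7 to C9, each with its bond order. In the computed path, at 26% of the stretch of the path in which the bonds change the electronic energy at B3LYP-D3(BJ)/def2-SVP in the gas phase is 9.6 kcal/mol above the complex of the two partners, with C3-C5 at 2.31 Å (bond order 0.19), O7-C9 at 2.41 Å (0.15).

Where is the summit itself? On this the calculation is explicit: the transition state lies at 32% of the stretch of the path in which the bonds change. In addition, judged by how far the bond changes have come, the transition state is early.

Beyond the summit the same two contacts remain the things to watch, now with the energy measured against the complex on the product side of the saddle. Here at 50% of the stretch of the path in which the bonds change the electronic energy at B3LYP-D3(BJ)/def2-SVP in the gas phase is 6.3 kcal/mol above the complex of the two partners, with C3-C5 at 1.99 Å (bond order 0.51), O7-C9 at 2.18 Å (0.37).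

How do the two new bonds stand along the path, each taken by itself? For the carbon-carbon bond, C3-C5 reaches half of its change at 48% of the stretch of the path in which the bonds change. For the oxygen-carbon bond, O7-C9 reaches half of its change at 58% of that stretch. The calculation offers these two positions and nothing beyond them on the relation of the two bonds.

What remains is the height of the barrier. The path's own summit corresponds to a barrier in electronic energy above the complex of the two partners at B3LYP-D3(BJ)/def2-SVP in the gas phase that comes to 9.9 kcal/mol. A single-point evaluation on the same geometries yields a barrier in electronic energy above the complex of the two partners at ωB97M-V/def2-TZVP//B3LYP-D3(BJ)/def2-SVP in the gas phase that comes to 12.3 kcal/mol.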